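Let us put the two reactions side by side on the board. Furan, `[cH:8]1[cH:4][cH:6]o[cH:7]1`, is the same in both, and its ring carbons C6 and C7 are the ones that take the new bonds. The partner of the bromo member is `[CH2:5]=[C:1](Br)C(=O)OC`, and the partner of the fluoro member is `[CH2:5]=[C:1](F)C(=O)OC`. In each partner C5 is a bare methylene end, while C1 carries the ester group and the halogen. The halogen sits on C1 itself, so the one change stands on an atom that gains a bond. We follow the exo path for both members, with the ester carbonyl s-cis to the partner's reacting double bond and the reacting atoms in a ring of six.

What would one expect from this change alone? The forecaster reasoned that fluorine would feed its lone pairs into the alkene and would partly cancel the activation from the ester group. It reasoned that bromine would donate almost nothing and would lower the empty orbital of the alkene. The forecaster thought that bromine would also be highly polarizable toward the incoming furan. The size of bromine at C1 should take back part of that electronic gain. The forecaster concluded that the bromo member would have a somewhat lower barrier than the fluoro member, with a moderate gap between them.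

Before any energy goes on the board: the level is ωB97M-V/def2-TZVP//B3LYP-D3(BJ)/def2-SVP in the gas phase and the energies are given in electronic energy, unless something else is named; a barrier is counted from the separated molecules. The order of the two barriers: the blind forecast that the bromo member would have the lower barrier holds: the barrier in electronic energy above the separated molecules at ωB97M-V/def2-TZVP//B3LYP-D3(BJ)/def2-SVP in the gas phase for the bromo member, 18.8 kcal/mol, is lower than that for the fluoro member, 20.4 kcal/mol. The blind forecast of 1.5 kcal/mol for the gap by which the bromo member would lie below the other, both barriers taken in electronic energy above the separated molecules at ωB97M-V/def2-TZVP//B3LYP-D3(BJ)/def2-SVP in the gas phase, came out 0.1 kcal/mol too small, which counts as a hit. With the halogen on C1 exchanged, the calculation has it that the barrier in electronic energy above the separated molecules at ωB97M-V/def2-TZVP//B3LYP-D3(BJ)/def2-SVP in the gas phase of the bromo member lies 1.6 kcal/mol below that of the fluoro member.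

Now we look at each transition state in turn. The bond orders are of Wiberg's kind, in the IAO basis, at B3LYP-D3(BJ)/def2-SVP. The halogen stands on C1, and the new bond at that carbon is C7-C1. In the optimised structures, C7-C1 has made 27% of its change in bond order at the transition state of the bromo member, and C7-C1 has made 32% of its change in bond order at the transition state of the fluoro member.

Next we turn to C6-C5, the new bond at the methylene end. At the transition state of the bromo member, C6-C5 is further along than C7-C1, and at the transition state of the fluoro member, C6-C5 is further along than C7-C1. The two members are about the same in the mean share of their change in bond order that the two forming bonds have made and the share of its change in bond order that C6-C5 has made, all at the transition state.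

How evenly do the two new bonds come along? In the calculation, the synchronicity at the transition state of the fluoro member, 0.72, is larger than that at the transition state of the bromo member, 0.61. Where does each saddle point stand on the path? For these structures, the transition state is central in both members.

And where does the step end? For the computed end points, the reaction energy in electronic energy between the separate, relaxed molecules of the two sides at ωB97M-V/def2-TZVP//B3LYP-D3(BJ)/def2-SVP in the gas phase for the fluoro member, -13.5 kcal/mol, is higher than that for the bromo member, -15.0 kcal/mol. We close with one further pair of barriers: the barrier in electronic energy above the separated molecules at B3LYP-D3(BJ)/def2-SVP in the gas phase for the bromo member, 14.3 kcal/mol, is lower than that for the fluoro member, 16.3 kcal/mol.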